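`F[B-:9](F)([CH2:7][CH:2]=[CH2:4])[N+:3](Cc1ccco1)=[CH2:1]`

The bonds to be made and broken, C4-C1 and C7-B9, stand in the reaction as drawn: `F[B-:9](F)([CH2:7][CH:2]=[CH2:4])[N+:3](Cc1ccco1)=[CH2:1]>>F[B:9](F)[N:3](Cc1ccco1)[CH2:1][CH2:4][CH:2]=[CH2:7]`. The step drawn here, read from left to right, is a transfer of the allyl group from boron to the imine carbon within the adduct of an allylborane with an imine, over a ring of six, giving an aminoborane. On the left stands one molecule, `[CH2:4]=[CH:2][CH2:7][B-:9](F)(F)[N+:3](=[CH2:1])Cc1ccco1`, drawn with a formal negative charge on B9 and a formal positive charge on N3. Its allyl group is attached to B9 through C7, and the double bond of that group lies between C2 and C4. The other double bond of the reacting atoms lies between N3 and C1, in the imine part of the adduct. C1 is a methylene end with no substituent, and C4 is the methylene end of the allyl group, at the opposite end of that group from C7. B9 bears two fluorine atoms, and N3 bears a furylmethyl group, a furan ring attached through a methylene carbon. On the right stands again one molecule, `[CH2:7]=[CH:2][CH2:4][CH2:1][N:3](Cc1ccco1)[B:9](F)F`, with no formal charge on any atom. C4-C1 forms between the two methylene ends, and C7-B9 is lost, which leaves B9 with three bonds. C2-C7 rises to a double bond, C4-C2 drops to a single bond, and N3-C1 drops to a single bond. The carbon chain on N3 runs through C1, C4 and C2 to C7, where a methylene end now closes it. The two reaction energies told here are taken between the reactant and the product, each at its lowest located minimum, as the product side's energy less the reactant side's; a single level serves throughout, B3LYP-D3(BJ)/def2-SVP in the gas phase, for geometries and harmonic frequencies too; throughout this class one molecule becomes another; free energies are for ideal gases at 298.15 K, each species at 1 atm; the entropy term of a correction is minus that temperature times the change of entropy, so a loss of entropy gives it a plus sign. This step's reaction energy is -25.4 kcal/mol in electronic energy and -23.6 kcal/mol in free energy: a correction of +1.8 kcal/mol. The correction splits into +1.9 kcal/mol from zero-point energy and thermal enthalpy and -0.1 kcal/mol from the entropy term. Across all classes, over 17,607 computed steps in which one molecule becomes another (none larger than 26 non-hydrogen atoms), the correction has a median of +0.1 kcal/mol, and four in five lie between -1.6 kcal/mol and +3.1 kcal/mol; without a class to go by, the rule by the count of molecules gives the estimate: the electronic reaction energy itself, with a margin of 3.0 kcal/mol. Taken by itself, this class has 192 counted steps with a median correction of +1.5 kcal/mol, and +0.5 kcal/mol to +2.6 kcal/mol holds four in five; this step lies inside that range. The reaction energy in free energy of a further step of this class is estimated as its electronic reaction energy plus 1.5 kcal/mol, the margin being 1.1 kcal/mol, and at least four in five of the counted corrections lie that near the median; the margins told here describe the correction's spread, not the reaction energy's accuracy; the class's margin, 1.1 kcal/mol, is more than half of its median correction's 1.5 kcal/mol: the class's rule tells the sign of the correction rather than its size. This step by the count of molecules: -25.4 kcal/mol unchanged, against -23.6 kcal/mol from the calculation, a gap of 1.8 kcal/mol, inside the count's margin of 3.0 kcal/mol. The class's rule on this step: -25.4 kcal/mol plus 1.5 kcal/mol gives -23.9 kcal/mol, which lies 0.3 kcal/mol from the computed -23.6 kcal/mol, inside the class's margin of 1.1 kcal/mol; the nearer estimate is the class's.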